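`C/N=[C:1]1\[O:9][C@H:7]2C[C@@H:6]12`

Look at the ring of atoms in which the bonds change: C1, O9, C7 and C6. At the saddle point these four reacting atoms form a ring of four, and every bond that matters today lies in it.

Here is the whole step, `C/N=[C:1]1\[O:9][C@H:7]2C[C@@H:6]12>>CN=[C:1]=[CH:6]C[CH:7]=[O:9]`. You start from `C/N=[C:1]1\[O:9][C@H:7]2C[C@@H:6]12`, a bicyclic molecule in which C6 and C7 belong to two rings at once. What has to happen to reach the open chain `CN=[C:1]=[CH:6]C[CH:7]=[O:9]`? Two ring bonds go: C7-C6 breaks and C1-O9 breaks. The other two edges stay. C1-C6 rises to a double bond, so that C1 now carries two double bonds, one to nitrogen and one to C6. O9-C7 rises to a double bond, and C7 ends as the carbon of an aldehyde group. The methylene carbon that used to bridge C6 and C7 is the link that keeps the two ends in one molecule.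

Now to the energies. How high is the climb, and how much does the number depend on the level that is asked? You need a convention before any figure: the level is B3LYP-D3(BJ)/def2-SVP in the gas phase and the energies are given in electronic energy, unless something else is named; a barrier is counted from the minimum at the reactant end of the path. The saddle point and the minima on both sides were optimised there, and the other levels are single points on those structures.

Take the shifts before the barriers themselves. What does the change of level do? The calculation gives that in electronic energy in the gas phase, the change from B3LYP-D3(BJ)/def2-SVP to M06-2X/def2-TZVP//B3LYP-D3(BJ)/def2-SVP raises the barrier, counted from the minimum at the reactant end of the path, by 5.7 kcal/mol. And the third level? Here the calculation gives that in electronic energy in the gas phase, the change from B3LYP-D3(BJ)/def2-SVP to ωB97M-V/def2-TZVP//B3LYP-D3(BJ)/def2-SVP raises the barrier, counted from the minimum at the reactant end of the path, by 4.6 kcal/mol.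

With the shifts in hand you can read the barriers in the same order of levels. According to the calculation, keeping the structures of the saddle point and of the minima on both sides as B3LYP-D3(BJ)/def2-SVP gave them, the barrier in electronic energy above the minimum at the reactant end of the path in the gas phase is 27.1 kcal/mol at B3LYP-D3(BJ)/def2-SVP, 32.8 kcal/mol at M06-2X/def2-TZVP and 31.7 kcal/mol at ωB97M-V/def2-TZVP.

What about the way from one minimum to the other? At the geometry's own level the calculation gives a reaction energy of -16.8 kcal/mol in electronic energy between the minima at the two ends of the path at B3LYP-D3(BJ)/def2-SVP in the gas phase. The next level yields a reaction energy of -10.6 kcal/mol in electronic energy between the minima at the two ends of the path at M06-2X/def2-TZVP//B3LYP-D3(BJ)/def2-SVP in the gas phase. The third yields a reaction energy of -11.5 kcal/mol in electronic energy between the minima at the two ends of the path at ωB97M-V/def2-TZVP//B3LYP-D3(BJ)/def2-SVP in the gas phase.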